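`C=C[N:9]=[N+:7]=[N-:4].C=CC(=O)[CH:3]=[CH2:6]`

What happens to this azide cycloaddition when the ethyl group on N9 is replaced by a vinyl group?

Let us begin with the drawing. The vinyl member is `C=C[N:9]=[N+:7]=[N-:4].C=CC(=O)[CH:3]=[CH2:6]>>C=CC(=O)[C@@H:3]1[N:4]=[N:7][N:9](C=C)[CH2:6]1`, and the ethyl member is `CC[N:9]=[N+:7]=[N-:4].C=CC(=O)[CH:3]=[CH2:6]>>C=CC(=O)[C@@H:3]1[N:4]=[N:7][N:9](CC)[CH2:6]1`. The ketone partner in each reaction is `C=CC(=O)[CH:3]=[CH2:6]`. The azide chain runs N9, N7, N4, and the varied group stands on N9. In the reaction, N9-C6 forms and N4-C3 forms, closing a ring of five atoms. N9-N7 drops to a single bond, and C6-C3 drops to a single bond as well. So the change sits directly on an atom that gains a bond. At the other end of that new bond, C6 is a methylene end. C3 carries the carbonyl group, and a second vinyl group sits beyond the carbonyl, outside the new ring.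

Now take the reasoning from the structures alone. The forecaster reasoned that the carbonyl group would leave the double bond electron-poor and that the azide would act as the electron-rich partner. It reasoned that an ethyl group would push electron density into the azide and make it a better nucleophile. The forecaster expected a vinyl group to draw density out of the azide into its own double bond, and it thought that part of this conjugation would be lost as N9 bonds to C6. The forecaster expected the ethyl azide to have the lower barrier, and it also guessed the size of the gap.

Here the level is ωB97M-V/def2-TZVP//B3LYP-D3(BJ)/def2-SVP in the gas phase, energies are told in electronic energy and a barrier is measured from the separated molecules, save where something else is named. The blind forecast that the ethyl member would have the lower barrier holds: the barrier in electronic energy above the separated molecules at ωB97M-V/def2-TZVP//B3LYP-D3(BJ)/def2-SVP in the gas phase for the ethyl member, 11.9 kcal/mol, is lower than that for the vinyl member, 15.5 kcal/mol. As for the size of the gap, the blind forecast of 1.5 kcal/mol for the gap by which the ethyl member would lie below the other, both barriers taken in electronic energy above the separated molecules at ωB97M-V/def2-TZVP//B3LYP-D3(BJ)/def2-SVP in the gas phase, came out 2.1 kcal/mol too small. Stated from the vinyl side, the barrier in electronic energy above the separated molecules at ωB97M-V/def2-TZVP//B3LYP-D3(BJ)/def2-SVP in the gas phase of the vinyl member lies 3.6 kcal/mol above that of the ethyl member.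

With those barriers in hand, let us open each transition state. Each has its reacting atoms in a ring of five atoms, and each is s-cis, with the carbonyl oxygen on the same side of its bond to C3 as C6-C3. For what comes next, charges are IAO charges and bond orders are Wiberg bond orders in the IAO basis, at B3LYP-D3(BJ)/def2-SVP.

Begin at N9, the atom that bears the varied group. In the calculation, the charge on N9 at the transition state of the vinyl member, -0.14 e, is more positive than that at the transition state of the ethyl member, -0.17 e.

Now turn to the two forming bonds, N9-C6 and N4-C3. How evenly do they change? Here the synchronicity at the transition state of the ethyl member, 0.78, is smaller than that at the transition state of the vinyl member, 0.86. The two members are about the same in the mean share of their change in bond order that the two forming bonds have made, the charge on N4, the charge on C6 and the charge on C3, all at the transition state.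

Where does each transition state stand on the path? The transition state is early in both members.

And where does the step end? The calculation has the reaction energy in electronic energy between the separate, relaxed molecules of the two sides at ωB97M-V/def2-TZVP//B3LYP-D3(BJ)/def2-SVP in the gas phase for the ethyl member, -30.7 kcal/mol, is higher than that for the vinyl member, -33.0 kcal/mol.

One last look at the barriers: the barrier in electronic energy above the separated molecules at B3LYP-D3(BJ)/def2-SVP in the gas phase for the ethyl member, 6.0 kcal/mol, is lower than that for the vinyl member, 9.4 kcal/mol.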